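In `C1NCCC(C1)[C@H](Oc1cc(c(OC[CH:4]=[CH2:7])[c:6]c1)F)c1ccccc1>>c1(c[c:6]2[CH2:7][CH:4]COc2c(c1)F)O[C@H](c1ccccc1)C1CCNCC1`, C6 is a ring carbon bearing the open valence, and one of its ring neighbours carries the oxygen of the allyl group. That oxygen-bearing ring carbon has a fluorine-bearing carbon as its other ring neighbour. From the oxygen, a methylene group leads to C4, which carries one hydrogen and is doubly bonded to the terminal methylene carbon C7. Para to the allyl oxygen, the ring carries a second ether oxygen, joined to a stereogenic carbon that bears a phenyl group and a piperidine ring attached through its four-position. Neither of these two groups is bonded to a reacting atom.

The step is a closure of a six-membered ring by an aryl radical at an allyl group. As drawn, C7-C6 forms, and no bond breaks. C7-C4 falls to a single bond, and in the product the open valence stands on C4.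

What distance separates C7 from C6 at the saddle point, and how far does C7-C4 there differ from the double bond of the reactant? The optimised reactant has C7-C4 measuring 1.32 Å at the reactant end. The calculated saddle-point structure has C7-C6 at 2.31 Å at the saddle and C7-C4 at 1.35 Å in the transition state. The new ring appears with C7-C6 measuring 1.51 Å at the path's end and C7-C4 at 1.48 Å at the product end of the path.

How high is the barrier to this closure, and how much energy separates reactant and product? For the energies, barriers start from the minimum on the reactant side, as gas-phase electronic energy. The source of coordinates and energies is the neural network potential OrbMol v2. The closure has a barrier that comes to 6.7 kcal/mol. The calculation pairs it with a reaction energy of -38.7 kcal/mol from the first minimum to the last. The path was followed from one starting conformer. The potential aims to copy ωB97M-V/def2-TZVPD.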